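Student: How does the azide group get from one end of this allylic chain to the other?

Tutor: Let us begin with the drawing and read it slowly: `Fc1ccc(/[CH:8]=[CH:7]/[CH2:3][N:2]=[N+:9]=[N-:5])cc1>>Fc1ccc([C@H:8]([N:5]=[N+:9]=[N-:2])[CH:7]=[CH2:3])cc1`. On the left, C3 is a methylene carbon. It carries the azide chain through N2, and N9 and N5 complete that chain, with N5 at its free end. C3 is bonded to C7, and C7 is joined by a double bond to C8. C8 holds one hydrogen and an aromatic ring, and that ring has a fluorine opposite the point of attachment. On the right, the three nitrogens are all present, but now N5 is the atom on carbon, that carbon is C8, and N2 is the free end. C8 still bears the ring, and C3 is now a terminal methylene carbon, double-bonded to C7.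

As drawn, from left to right, this step is a [3,3]-sigmatropic shift of an allylic azide (Winstein rearrangement).

Set the two drawings side by side and the bookkeeping is plain. N5-C8 forms and N2-C3 breaks. C3-C7 rises to a double bond, and C7-C8 drops to a single bond. What the drawing leaves open is where along the path these changes take place, and in what sequence. To follow them, we need two conventions. For the energies, what follows is electronic energy at B3LYP-D3(BJ)/def2-SVP in the gas phase wherever nothing else is named, with each barrier counted from the minimum at the reactant end of the path. For the bonds, the bond orders are of Wiberg's kind, in the IAO basis and the charges are IAO charges.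

Now keep your eye on N5-C8 and N2-C3: at 27% of the stretch of the path in which the bonds change the electronic energy at B3LYP-D3(BJ)/def2-SVP in the gas phase is 20.6 kcal/mol above the minimum at the reactant end of the path, with N5-C8 at 2.40 Å (bond order 0.14), N2-C3 at 1.89 Å (0.58).

Where does the transition state lie? The transition state lies at 51% of the stretch of the path in which the bonds change. Look again at N5-C8 and N2-C3 there: at 51% of the stretch of the path in which the bonds change the electronic energy at B3LYP-D3(BJ)/def2-SVP in the gas phase is 25.1 kcal/mol above the minimum at the reactant end of the path, with N5-C8 at 2.14 Å (bond order 0.33), N2-C3 at 2.26 Å (0.27). The climb to that saddle point comes to a 25.1 kcal/mol barrier in electronic energy above the minimum at the reactant end of the path at B3LYP-D3(BJ)/def2-SVP in the gas phase, and beside it stands a 27.9 kcal/mol barrier in electronic energy above the minimum at the reactant end of the path at ωB97M-V/def2-TZVP//B3LYP-D3(BJ)/def2-SVP in the gas phase.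

Do N5-C8 and N2-C3 change together, or one after the other? Along the path N5-C8 lags behind N2-C3. For the breaking bond, N2-C3 is half changed at 34% of the stretch of the path in which the bonds change. For the forming bond, N5-C8 is half changed at 63% of that stretch. Along the path the bonds change in one stage.

Finally, the point at 51% of the stretch of the path in which the bonds change is not the path's end: its energy stands 20.6 kcal/mol above the minimum at the product end of the path. The step carries a 4.5 kcal/mol reaction energy in electronic energy between the minima at the two ends of the path at B3LYP-D3(BJ)/def2-SVP in the gas phase.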